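`N/[CH:4]=[CH:6]\[NH:1]O.O=[C:7]=[NH:5]`

Two bonds have to be made, C4-C7 and N5-H1, and one has to be broken, N1-H1, in this reaction: `N/[CH:4]=[CH:6]\[NH:1]O.O=[C:7]=[NH:5]>>N[CH:4]([C:7](=O)[NH2:5])/[CH:6]=[N:1]/O`. The class of this step gathers steps that start from two molecules, drawn from a public data set and recomputed alike, in each of which, as here, a carbon-carbon bond forms, a hydrogen-nitrogen bond forms, a hydrogen-nitrogen bond breaks, a carbon-nitrogen single bond becomes a double bond, a carbon-carbon double bond becomes a single bond and a carbon-nitrogen double bond becomes a single bond. The class takes in which changing bonds share an atom and leaves out all else in a structure; in size the members go up to 10 non-hydrogen atoms.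

What are the two molecules you are looking at? One is an alkene: C4 and C6 are joined by a double bond, and each of these carbons carries one hydrogen. C4 also bears an amino group. C6 bears N1, and N1 carries a hydroxyl group and the hydrogen H1. The other molecule is isocyanic acid: C7 is bonded to an oxygen and to N5, by a double bond each, and N5 carries one hydrogen.

What else changes, beyond the three bonds you began with? Three other bonds change their order: C4-C6 drops to a single bond, C6-N1 rises to a double bond, and C7-N5 drops to a single bond. At the saddle point the reacting atoms C4, C6, N1, H1, N5 and C7 form a ring of six atoms.

And what is new in the product? C4 now bears a carboxamide group, whose nitrogen N5 has two hydrogens, and C6 and N1 are the carbon and the nitrogen of an oxime.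

Both barriers are electronic energies in the gas phase, counted from the separated molecules, on geometries from B3LYP-D3(BJ)/def2-SVP. Between M06-2X/def2-TZVP and ωB97M-V/def2-TZVP this step's barrier moves by +0.5 kcal/mol: from 24.8 kcal/mol to 25.3 kcal/mol. For that change the class's median is +1.0 kcal/mol over 34 steps computed alike; eight of ten lie between 0.0 kcal/mol and +1.7 kcal/mol; this step lies inside that span. For a next step of this class computed alike, add the class's median to its barrier at M06-2X/def2-TZVP and allow 1.0 kcal/mol either way for the barrier at ωB97M-V/def2-TZVP: in the class itself that held for eight of ten or more of the steps. If nothing is added, this step's barrier at M06-2X/def2-TZVP is 0.5 kcal/mol off the one at ωB97M-V/def2-TZVP; adding the median gives 25.8 kcal/mol and leaves 0.5 kcal/mol: within the allowance. This step is one of the 34 steps counted.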